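In `COC(=O)[CH:5]=[N+:9]=[N-:7].CC(C)(C)[C:8]#[C:1]C>>COC(=O)[C@@H:5]1[N:9]=[N:7][C:1](C)=[C:8]1C(C)(C)C`, the diazo carbon C5 carries a methoxycarbonyl group and one hydrogen, the alkyne carbon C8 carries a tert-butyl group, and the alkyne carbon C1 carries a methyl group. The second member, `C[CH:5]=[N+:9]=[N-:7].CC(C)(C)[C:8]#[C:1]C>>CC(C)(C)[C:8]1=[C:1](C)[N:7]=[N:9][C@H:5]1C`, has a methyl group on C5 in place of the methoxycarbonyl group and is otherwise the same. The varied group thus sits on an atom that acquires a new bond: C5-C8 forms, and N7-C1 forms at the other end of the dipole. In the same step C5-N9 drops to a single bond, and the drawn product is a ring of five atoms with the double bonds N9-N7 and C8-C1.

The forecaster reasoned that the ester group would conjugate with C5 and draw negative character from it into the carbonyl. It reasoned that this conjugation would stabilise the reactant substantially. Bending of the diazo unit toward the transition state should sacrifice part of that conjugation at a cost in distortion energy. A methyl group on C5 was thought to leave the diazo compound high in energy and easy to distort. The forecaster argued that the lowered empty orbital of the ester dipole would find only a weak match in a simple dialkyl alkyne. The forecaster concluded that the methyl member would have the lower barrier by a moderate margin.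

What follows is electronic energy at ωB97M-V/def2-TZVP on geometries from B3LYP-D3(BJ)/def2-SVP in the gas phase, with each barrier counted from the complex of the two partners, wherever nothing else is named. The blind forecast that the methyl member would have the lower barrier holds: the barrier in electronic energy above the complex of the two partners at ωB97M-V/def2-TZVP//B3LYP-D3(BJ)/def2-SVP in the gas phase for the methyl member, 22.9 kcal/mol, is lower than that for the methoxycarbonyl member, 28.4 kcal/mol. The barrier in electronic energy above the complex of the two partners at ωB97M-V/def2-TZVP//B3LYP-D3(BJ)/def2-SVP in the gas phase of the methoxycarbonyl member lies 5.5 kcal/mol above that of the methyl member. As for the size of that gap, the blind forecast of 2.5 kcal/mol for the gap by which the methyl member would lie below the other, both barriers taken in electronic energy above the complex of the two partners at ωB97M-V/def2-TZVP//B3LYP-D3(BJ)/def2-SVP in the gas phase, came out 3.0 kcal/mol too small.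

At both transition states the reacting atoms form a ring of five atoms, and in the methoxycarbonyl member the carbonyl group on C5 is s-trans. By bond order is meant the Wiberg bond order in the IAO basis, at B3LYP-D3(BJ)/def2-SVP. How far have C5-C8, the bond at the varied carbon, and N7-C1 come in each member? The two members are about the same in the mean share of their change in bond order that the two forming bonds have made, the share of its change in bond order that C5-C8 has made and the share of its change in bond order that N7-C1 has made, all at the transition state. The transition state is early in both members. How evenly do the two forming bonds change? The synchronicity at the transition state of the methoxycarbonyl member, 0.97, is larger than that at the transition state of the methyl member, 0.91.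

Where does each path end? The reaction energy in electronic energy between the minima at the two ends of the path at ωB97M-V/def2-TZVP//B3LYP-D3(BJ)/def2-SVP in the gas phase for the methoxycarbonyl member, -39.7 kcal/mol, is higher than that for the methyl member, -51.1 kcal/mol. The geometries' own level remains to be seen. There the methoxycarbonyl member has a 26.6 kcal/mol barrier in electronic energy above the complex of the two partners at B3LYP-D3(BJ)/def2-SVP in the gas phase for the methoxycarbonyl member. The methyl member has a 21.3 kcal/mol barrier in electronic energy above the complex of the two partners at B3LYP-D3(BJ)/def2-SVP in the gas phase for the methyl member.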